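`CC[N-:8]/[N+:1](C)=[N:5]/C.COC(=O)[CH:3]=[CH2:9]`

Five atoms make up the ring in which the bonds change: N8, N1 and N5 from one partner, C3 and C9 from the other. The reaction as drawn is `CC[N-:8]/[N+:1](C)=[N:5]/C.COC(=O)[CH:3]=[CH2:9]>>CC[N:8]1[N:1](C)[N:5](C)[C@@H:3](C(=O)OC)[CH2:9]1`. As drawn, from left to right, this step is a 1,3-dipolar cycloaddition of an azimine to an alkene.

The partner `CC[N-:8]/[N+:1](C)=[N:5]/C` is a chain of three nitrogen atoms. N1 stands in the middle and carries a methyl group, a plus sign and a double bond to N5. N5, at one end of the chain, carries a second methyl group. N8, at the other end, carries an ethyl group and a minus sign. The partner `COC(=O)[CH:3]=[CH2:9]` has the ester group on C3, and C9 is its methylene end.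

Two bonds form, N5-C3 and N8-C9, and they turn the open chain and the alkene into the ring of `CC[N:8]1[CH2:9][C@H:3](C(=O)OC)[N:5](C)[N:1]1C`. N8 and N5 are the two ends of the chain that take up new partners: N5 goes to C3, the carbon with the ester group, and N8 goes to C9. N5-N1 drops to a single bond, and C3-C9 drops to a single bond. In the new ring N1 stands between N8 and N5, and C3 is joined to N5 and C9.

What the drawing leaves open is the course of these changes along the path. By bond order is meant the Wiberg bond order in the IAO basis, by charge the IAO charge. Barriers are counted from the complex of the two partners; unless something else is named they are given in electronic energy, in the gas phase, at B3LYP-D3(BJ)/def2-SVP. This step's numbers are for its endo transition state. The atoms to look at are N5 and C3, and N8 and C9. How far apart do they stand near the head of the stretch? 1% into the stretch of the path in which the bonds change, the electronic energy at B3LYP-D3(BJ)/def2-SVP in the gas phase stands at 1.3 kcal/mol above the complex of the two partners; N5-C3 is 2.68 Å long (bond order 0.07), N8-C9 is 2.46 Å long (0.13).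

Where on the path does the transition state lie? The transition state lies at 39% of the stretch of the path in which the bonds change, and judged by how far the bond changes have come, the transition state is early.

How high does it stand? The climb comes out as a 6.1 kcal/mol barrier in electronic energy above the complex of the two partners at B3LYP-D3(BJ)/def2-SVP in the gas phase. Beside it stands an 8.8 kcal/mol barrier in electronic energy above the complex of the two partners at ωB97M-V/def2-TZVP//B3LYP-D3(BJ)/def2-SVP in the gas phase.

Do the two new bonds change together, or one after the other? Along the path N8-C9 changes before N5-C3. N8-C9 reaches half of its change at 40% of the stretch of the path in which the bonds change, and N5-C3 reaches half of its change at 69% of that stretch.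

Which of them has come further at the transition state? At the transition state, N5-C3 is less advanced than N8-C9.

Beyond the transition state, N5 with C3 and N8 with C9 are again the pairs to look at. 97% into the stretch of the path in which the bonds change, the electronic energy at B3LYP-D3(BJ)/def2-SVP in the gas phase stands at 14.9 kcal/mol below the complex of the two partners; N5-C3 is 1.63 Å long (bond order 0.86), N8-C9 is 1.49 Å long (0.96). The point at 97% of that stretch is not the path's end: its energy stands 8.3 kcal/mol above the minimum at the product end of the path. Across the step, the calculation gives a reaction energy of -23.2 kcal/mol in electronic energy between the minima at the two ends of the path at B3LYP-D3(BJ)/def2-SVP in the gas phase.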